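The one substituent in the reactant `CCOC(=O)[C@H:6]1[CH2:7][CH:1]=[N:9]1` is an ethyl ester group, and it stands on C6, the saturated ring carbon bonded to N9. C6 also carries one hydrogen and has a defined configuration, and its other ring neighbour is C7, a methylene carbon with two hydrogens and no further group. Beside C7 stands C1, which carries a single hydrogen and is joined to N9 by the one double bond of the ring. N9 carries neither hydrogen nor substituent. Read round the ring, the atoms run C6, C7, C1, N9 and back to C6. The molecule is built on a four-membered ring of three carbons and one nitrogen, and the ester group is attached to that ring through its carbonyl carbon.

The reaction opens this ring, as drawn in `CCOC(=O)[C@H:6]1[CH2:7][CH:1]=[N:9]1>>CCOC(=O)/[CH:6]=[N:9]\[CH:1]=[CH2:7]`. C7-C6 breaks, so the ring is gone, and C7 and C6 become the two ends of an open chain. C7-C1 rises to a double bond and N9-C6 rises to a double bond, and C1-N9 drops to a single bond. The product `[CH2:7]=[CH:1]/[N:9]=[CH:6]\C(=O)OCC` is a chain that reads C7, C1, N9, C6, with the C1-N9 single bond standing between two double bonds. The ester group stays on C6, which keeps its hydrogen and is now doubly bonded to N9. As drawn, the product has no stereocentre at C6, where the reactant has one. C7 ends as a terminal methylene group, and C1 keeps its hydrogen. No atom enters or leaves, so the product is an isomer of the reactant, and the ethyl part of the ester group stands apart from the bonds that change.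

44 reactions that we have computed ourselves make up a card of this reaction's class: each, as drawn, a four-electron ring opening of a 1-azetine, each with a path that joins its two ends; all of them are computed here along the path that forms the new carbon-nitrogen double bond in the (Z) form, and start from a 1-azetine with a group at position 4, the saturated carbon on nitrogen. The level is ωB97M-V/def2-TZVP//B3LYP-D3(BJ)/def2-SVP in the gas phase, the energies are electronic, and a barrier counts from the minimum at the reactant end of the path. The card's barriers have a median of 39.2 kcal/mol; eight of ten lie between 35.7 kcal/mol and 42.9 kcal/mol. As an estimate for a member left out, the median of the others has a mean absolute error of 1.9 kcal/mol; for 68% of the members it lies within two kcal/mol. For this reaction the estimate, the median of the other members, is 39.2 kcal/mol. The calculation gives a barrier of 35.1 kcal/mol. Among the card's barriers this one lies under the lower end of the span that holds eight of ten. At 4.1 kcal/mol too high, the estimate's miss is larger than the card's mean error of 1.9 kcal/mol. At the saddle point, for C7-C6 eight of ten of the card's reactions have 2.13 Å to 2.17 Å, the card estimates 2.16 Å, and the calculation gives 2.13 Å. The saddle point is central, judged by how far the bond changes have come.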